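`CC[C@:2]1(C(F)(F)F)[CH2:9][C:3](=O)[O:8]1`

You have two bonds to break here, C9-C3 and C2-O8, in this reaction: `CC[C@:2]1(C(F)(F)F)[CH2:9][C:3](=O)[O:8]1>>CC[C:2](C(F)(F)F)=[CH2:9].O=[C:3]=[O:8]`. As drawn, from left to right, this step is a loss of carbon dioxide from a beta-lactone ([2+2] cycloreversion to an alkene).

What stands on the left? One molecule, a beta-lactone, and its ring has four atoms. Which atom is which? O8 is the ring oxygen, set between C2 and C3. C9 is the methylene carbon, also set between C2 and C3. What sits on C2? An ethyl group and a trifluoromethyl group, with no hydrogen, and the drawing fixes the configuration at this carbon. And C3? It is the carbonyl carbon, with a double bond to an oxygen that bears no label.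

What stands on the right? Two separate molecules. One is an alkene: C9-C2 rises to a double bond, and C9 is its methylene end. This alkene has no stereocentre. The other molecule is carbon dioxide: O8-C3 rises to a double bond, and C3 now has two double bonds to oxygen, one to O8 and one to the unlabelled oxygen.

Electronic energies in the gas phase are used throughout; one set of geometries, optimised at B3LYP-D3(BJ)/def2-SVP, serves both levels; by reaction energy is meant the difference between the separate, relaxed molecules of the two sides. This step's reaction energy is -10.0 kcal/mol at M06-2X/def2-TZVP and -8.3 kcal/mol at ωB97M-V/def2-TZVP; the shift is +1.7 kcal/mol. Among the 172 steps counted for this class, the median shift is +1.9 kcal/mol and eight of ten fall between +1.2 kcal/mol and +2.3 kcal/mol; among those counted, this step lies inside that span. For a further step in this class, the class's rule gives its reaction energy at ωB97M-V/def2-TZVP as the one at M06-2X/def2-TZVP plus 1.9 kcal/mol, usually to within 0.7 kcal/mol (how far the span above reaches from its median); what the margin covers is the shift's spread among the counted steps, not the error of either level. For this step the rule yields -10.0 kcal/mol plus 1.9 kcal/mol, that is -8.1 kcal/mol, where ωB97M-V/def2-TZVP gives -8.3 kcal/mol; 0.2 kcal/mol apart, inside the margin.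

How often such an estimate holds was counted on some computed cases of the class; for further cases it may hold less often.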